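The bonds to make and break can be read off the labels in `C[S:9]C.FC(F)(F)[C:1](=[O:4])[O:5][OH:3]>>C[S:9](C)=[O:3].FC(F)(F)[C:1]([OH:4])=[O:5]`. As drawn, from left to right, this step is an oxidation of a sulfide or thiophene at sulfur by a peracid.

The sulfide, `C[S:9]C`, is dimethyl sulfide: S9 carries two methyl groups and has no bond to oxygen. The peracid, `[O:4]=[C:1]([O:5][OH:3])C(F)(F)F`, is trifluoroperacetic acid. Its carbon C1 bears the trifluoromethyl group, a double bond to O4 and a single bond to O5. O5 is joined to O3, and O3 carries the hydrogen H3. The molecule thus ends in a chain of C1, O5, O3 and H3, with O4 as the carbonyl oxygen on C1.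

Six bonds change, and five atoms of the peracid take part: C1, O4, O5, O3 and H3. O3 is the atom that crosses from one molecule to the other. S9-O3 forms and O3-O5 breaks. The sulfide becomes dimethyl sulfoxide, `C[S:9](C)=[O:3]`, with S9 bearing its two methyl groups and O3, drawn as a double bond. H3 stays within the atoms of the peracid, but it changes its oxygen: O3-H3 breaks and H3-O4 forms. At C1 the two carbon-oxygen bonds swap roles: O5-C1 rises to a double bond and C1-O4 drops to a single bond. That leaves trifluoroacetic acid, `[O:5]=[C:1]([OH:4])C(F)(F)F`, in which O5 is the carbonyl oxygen and O4 carries the former H3. The trifluoromethyl group on C1 and the two methyl groups on S9 stay bonded as drawn on both sides of the arrow.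

Both barriers are electronic energies in the gas phase, counted from the complex of the two partners, on geometries from B3LYP-D3(BJ)/def2-SVP. The barriers here count from the complex to which the two molecules first bind: at B3LYP-D3(BJ)/def2-SVP it lies 11.4 kcal/mol below them, and from them the barrier would read -2.2 kcal/mol, a negative number. The depth of the complex is no sharp number here: in a double-zeta basis close partners borrow each other's basis functions, and that lowers both the complex and the transition state by a few kcal/mol against the separated molecules. Between B3LYP-D3(BJ)/def2-SVP and B3LYP-D3(BJ)/def2-TZVP this step's barrier moves by -3.1 kcal/mol: from 9.2 kcal/mol to 6.1 kcal/mol. That move has a median of -3.3 kcal/mol in its class (75 steps computed alike) and runs from -4.7 kcal/mol to -2.0 kcal/mol in eight of ten: this step lies inside that span. For a next step of this class computed alike: add the class's median to the barrier at B3LYP-D3(BJ)/def2-SVP and allow for 1.4 kcal/mol: in eight of ten or more of these steps the sum lay that near the barrier at B3LYP-D3(BJ)/def2-TZVP. For this step the sum is 5.9 kcal/mol and the barrier at B3LYP-D3(BJ)/def2-TZVP 6.1 kcal/mol: 0.2 kcal/mol apart, within the allowance; taken as it is, the barrier at B3LYP-D3(BJ)/def2-SVP misses that at B3LYP-D3(BJ)/def2-TZVP by 3.1 kcal/mol; this step is itself among the 75 steps counted.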